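Which bonds change in the step `CN(C)C(=O)[C:9]1=[CH:2][C@@H:6](C)[C:4](=[O:7])[CH2:1]1>>CN(C)C(=O)[C:9](/[CH:2]=[CH:6]/C)=[CH2:1].[C-:4]#[O+:7]`, and how high is its barrier?

C6-C4 and C1-C4 have to break, and no bond forms between atoms that are unbonded in the reactant. The step drawn here, read from left to right, is a cheletropic loss of carbon monoxide from a cyclic ketone to a diene.

The reactant, `C[C@@H:6]1[CH:2]=[C:9](C(=O)N(C)C)[CH2:1][C:4]1=[O:7]`, is a five-membered ring ketone: C4, C1, C9, C2 and C6 make up the ring, and O7 is the carbonyl oxygen on C4. C4 stands between the ring carbons C1 and C6, and these two bonds are its links to the rest of the molecule. C1 is a methylene carbon joining C4 to C9. C9 bears the dimethylamide group, attached through its carbonyl carbon, and shares the ring double bond with C2, which bears one hydrogen. C6 bears one hydrogen and a methyl group and is the stereocentre of the reactant.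

C4 leaves with O7 as carbon monoxide, `[C-:4]#[O+:7]`, in which C4-O7 rises to a triple bond, with a formal negative charge on C4 and a formal positive charge on O7. The ring is gone in the other product, the open-chain diene `[CH2:1]=[C:9](/[CH:2]=[CH:6]/C)C(=O)N(C)C`. C9-C1 rises to a double bond, and C1 now ends the chain as a methylene end. C6-C2 rises to a double bond, drawn trans, with the methyl group on C6 and C9 on C2 on opposite sides. C2-C9 drops to a single bond, and C9 still bears the dimethylamide group.

Geometries from B3LYP-D3(BJ)/def2-SVP; on them electronic energies in the gas phase, barriers from the reactant at its lowest located minimum. Between B3LYP-D3(BJ)/def2-SVP and B3LYP-D3(BJ)/def2-TZVP this step's barrier moves by -3.8 kcal/mol: from 50.2 kcal/mol to 46.4 kcal/mol. The 378 steps of its class computed alike show -3.5 kcal/mol in the median for that change, eight of ten between -4.0 kcal/mol and -2.7 kcal/mol: this step lies inside that span. The barrier at B3LYP-D3(BJ)/def2-SVP with the class's median added came within 0.8 kcal/mol of the barrier at B3LYP-D3(BJ)/def2-TZVP in eight of ten or more of these steps: allow for as much on a next step of the class. On this step itself 50.2 kcal/mol with the median added gives 46.7 kcal/mol, 0.3 kcal/mol from the 46.4 kcal/mol at B3LYP-D3(BJ)/def2-TZVP: within that allowance.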